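Read the two ethers as drawn, `[CH2:6]=[CH:3][C@@H:7]([O:8][C:5](=[CH2:2])C)c1ccco1` and `[CH2:6]=[CH:3][C@H:7]([O:8][C:5](=[CH2:2])C)C(=O)N(C)C`. In both, O8 joins C5 to C7. C5 bears a methyl group and the methylene end C2, and C7 bears the vinyl unit C3 and C6. The two differ only in the other group on C7: a 2-furyl ring in one and a dimethylcarbamoyl group in the other. That group therefore sits directly on a reacting atom, the carbon that loses its bond to oxygen. In each ether C2-C6 forms and O8-C7 breaks.

What could a group at that position do? The forecaster reasoned that C7 would become somewhat cationic as its bond to oxygen loosened. The forecaster argued that a 2-furyl ring should spread that charge through conjugation with C7. It reasoned that the dimethylcarbamoyl group should pull electron density away from the same carbon. The forecaster expected the 2-furyl member to have the lower barrier, and it guessed a definite gap between the two.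

Unless something else is named, an energy here is an electronic energy at ωB97M-V/def2-TZVP on geometries from B3LYP-D3(BJ)/def2-SVP in the gas phase, and a barrier is counted from the reactant at its lowest located minimum. The blind forecast that the 2-furyl member would have the lower barrier holds: the barrier in electronic energy above the reactant at its lowest located minimum at ωB97M-V/def2-TZVP//B3LYP-D3(BJ)/def2-SVP in the gas phase for the dimethylcarbamoyl member, 32.6 kcal/mol, is higher than that for the 2-furyl member, 30.6 kcal/mol. Then the size of the difference. The blind forecast of 2.5 kcal/mol for the gap by which the 2-furyl member would lie below the other, both barriers taken in electronic energy above the reactant at its lowest located minimum at ωB97M-V/def2-TZVP//B3LYP-D3(BJ)/def2-SVP in the gas phase, came out 0.5 kcal/mol too large, which counts as a hit.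

What does the swap at C7 do to the barrier in the calculation? The barrier in electronic energy above the reactant at its lowest located minimum at ωB97M-V/def2-TZVP//B3LYP-D3(BJ)/def2-SVP in the gas phase of the dimethylcarbamoyl member lies 2.0 kcal/mol above that of the 2-furyl member.

A barrier alone leaves the bonds unexamined, and for those a scale is needed: the bond orders are of Wiberg's kind, in the IAO basis, at B3LYP-D3(BJ)/def2-SVP. In the calculation, the reacting atoms form a ring of six atoms in a chair in the 2-furyl member, and in a chair, with the amide carbonyl group s-cis to the forming C3-C7 double bond, in the dimethylcarbamoyl member. The group stands on C7. The bond to ask about next is O8-C7, set against C2-C6. O8-C7 is further along than C2-C6 at the transition state of the 2-furyl member. Likewise, at the transition state of the dimethylcarbamoyl member, C2-C6 is less advanced than O8-C7.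

How do the two members stand side by side on those shares? The two members are about the same in the mean share of their change in bond order that the two forming and breaking bonds have made, the share of its change in bond order that C2-C6 has made and the share of its change in bond order that O8-C7 has made, all at the transition state. And where on the path does the saddle point lie? The transition state is early in both members. How evenly do the bonds change? The synchronicity at the transition state of the dimethylcarbamoyl member, 0.66, is larger than that at the transition state of the 2-furyl member, 0.57.

Where does the step end? Each product as drawn has a ketone at C5 and a cis double bond between C3 and C7 that carries the varied group. For the energy of the whole step, the reaction energy in electronic energy between the separate, relaxed molecules of the two sides at ωB97M-V/def2-TZVP//B3LYP-D3(BJ)/def2-SVP in the gas phase for the 2-furyl member, -24.1 kcal/mol, is lower than that for the dimethylcarbamoyl member, -21.0 kcal/mol.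

And at the level that gave the geometries? The barrier in electronic energy above the reactant at its lowest located minimum at B3LYP-D3(BJ)/def2-SVP in the gas phase for the 2-furyl member, 21.8 kcal/mol, is lower than that for the dimethylcarbamoyl member, 25.5 kcal/mol.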